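`CC[C:9](=O)[O:2]/[C:8](C)=[N:3]/c1cccc(Cl)c1`

O2 bridges two carbons. C9 carries an ethyl group and a carbonyl oxygen; C8 carries a methyl group and a double bond to N3, and N3 bears a meta-chlorophenyl ring. The step as drawn is `CC[C:9](=O)[O:2]/[C:8](C)=[N:3]/c1cccc(Cl)c1>>CC[C:9](=O)[N:3](c1cccc(Cl)c1)[C:8](C)=[O:2]`. The step drawn here, read from left to right, is a Mumm rearrangement. N3-C9 forms and O2-C9 breaks, while C8-O2 rises to a double bond and C8-N3 drops to a single bond.

The forecaster pictured N3, C8, O2 and C9 in one ring at the transition state. The forecaster reasoned that N3 would approach C9 at a poor angle while O2 stayed bonded, and that this should make the climb costly. The forecaster expected the chlorine on the ring to dampen the lone pair on N3 and to add to the barrier. The forecaster reasoned that trading a carbon-oxygen single bond and a carbon-nitrogen double bond for a carbon-nitrogen single bond and a carbon-oxygen double bond should release energy. The forecaster expected the sharing of the nitrogen lone pair between two carbonyls and the ring to temper that gain.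

What follows is electronic energy at ωB97M-V/def2-TZVP on geometries from B3LYP-D3(BJ)/def2-SVP in the gas phase, with each barrier counted from the reactant at its lowest located minimum, wherever nothing else is named. The saddle point stands at a barrier that comes to 19.9 kcal/mol above the reactant at its lowest located minimum, in electronic energy at ωB97M-V/def2-TZVP//B3LYP-D3(BJ)/def2-SVP in the gas phase. The blind forecast of 30.0 kcal/mol for the barrier in electronic energy above the reactant at its lowest located minimum at ωB97M-V/def2-TZVP//B3LYP-D3(BJ)/def2-SVP in the gas phase turned out 10.1 kcal/mol too high.

Zero-point energy is the vibrational energy that a molecule keeps even in its lowest quantum state. With zero-point energy included, the saddle point stands at a barrier that comes to 19.4 kcal/mol above the reactant at its lowest located minimum, in electronic energy with zero-point energy at ωB97M-V/def2-TZVP//B3LYP-D3(BJ)/def2-SVP in the gas phase. Enthalpy gives a barrier that comes to 19.0 kcal/mol above the reactant at its lowest located minimum, in enthalpy at ωB97M-V/def2-TZVP//B3LYP-D3(BJ)/def2-SVP in the gas phase. Harmonic free energy gives a barrier that comes to 20.8 kcal/mol above the reactant at its lowest located minimum, in free energy (harmonic, 1 atm) at ωB97M-V/def2-TZVP//B3LYP-D3(BJ)/def2-SVP in the gas phase. Treating the low modes after Grimme gives a barrier that comes to 20.1 kcal/mol above the reactant at its lowest located minimum, in free energy (low modes after Grimme, 1 atm) at ωB97M-V/def2-TZVP//B3LYP-D3(BJ)/def2-SVP in the gas phase. Going from electronic energy to free energy (low modes after Grimme, 1 atm) at B3LYP-D3(BJ)/def2-SVP in the gas phase moves the barrier, counted from the reactant at its lowest located minimum, by 0.2 kcal/mol: the two values count as about the same. Changing the standard state leaves a barrier that comes to 20.1 kcal/mol above the reactant at its lowest located minimum, in free energy (low modes after Grimme, 1 M) at ωB97M-V/def2-TZVP//B3LYP-D3(BJ)/def2-SVP in the gas phase. The harmonic treatment at that standard state gives a barrier that comes to 20.8 kcal/mol above the reactant at its lowest located minimum, in free energy (harmonic, 1 M) at ωB97M-V/def2-TZVP//B3LYP-D3(BJ)/def2-SVP in the gas phase.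

The path itself starts from a minimum of its own. From that starting point the saddle point stands at a barrier that comes to 18.1 kcal/mol above the minimum at the reactant end of the path, in electronic energy at ωB97M-V/def2-TZVP//B3LYP-D3(BJ)/def2-SVP in the gas phase.

The step then reaches the product. The geometry level gives a reaction energy that comes to -14.8 kcal/mol between the minima at the two ends of the path, in electronic energy at B3LYP-D3(BJ)/def2-SVP in the gas phase. The path shows a reaction energy that comes to -12.9 kcal/mol between the minima at the two ends of the path, in electronic energy at ωB97M-V/def2-TZVP//B3LYP-D3(BJ)/def2-SVP in the gas phase. The step has a reaction energy that comes to -11.4 kcal/mol between the reactant and the product, each at its lowest located minimum, in electronic energy at ωB97M-V/def2-TZVP//B3LYP-D3(BJ)/def2-SVP in the gas phase. The blind forecast of -18.0 kcal/mol for the reaction energy in electronic energy between the reactant and the product, each at its lowest located minimum at ωB97M-V/def2-TZVP//B3LYP-D3(BJ)/def2-SVP in the gas phase turned out 6.6 kcal/mol too low.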